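What sits at the reacting atoms? On the diazo compound `CC(=O)[CH:2]=[N+:1]=[N-:5]`, C2 carries one hydrogen and an acetyl group and is joined to N1, which is joined in turn to the end nitrogen N5. On its partner `COC[C:8](C)=[S:6]`, C8 carries a methyl group and a methoxymethyl group and is doubly bonded to S6. The whole change as drawn is `CC(=O)[CH:2]=[N+:1]=[N-:5].COC[C:8](C)=[S:6]>>COC[C@@:8]1(C)[N:5]=[N:1][C@H:2](C(C)=O)[S:6]1`. As drawn, from left to right, this step is a 1,3-dipolar cycloaddition of a diazo compound to a thiocarbonyl group.

Where do the formal charges lie? N1 carries a formal positive charge and N5 a formal negative charge. C2 is drawn doubly bonded to N1. The thiocarbonyl partner is drawn with no formal charge.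

Which atoms become bonded? Each end of the diazo unit meets one end of the thiocarbonyl group. The new bond C2-S6 forms between the carbon of the diazo unit and the sulfur, and the new bond N5-C8 forms between the end nitrogen and the thiocarbonyl carbon. Two bonds form, and none breaks.

What becomes of the drawn double bonds? C2-N1 drops to a single bond, and S6-C8 drops to a single bond. N1-N5 is drawn double in the diazo compound and double in the product, where N1 and N5 carry no formal charge.

What is new in the product? `COC[C@@:8]1(C)[N:5]=[N:1][C@H:2](C(C)=O)[S:6]1` is a neutral ring of five atoms, closed by the two new bonds. C2 and C8 are now stereocentres, drawn with a defined configuration.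

What shape do the reacting atoms take at the saddle point? There C2, N1, N5, C8 and S6 form a ring of five atoms, and the carbonyl of the acetyl group is s-cis to the C2-N1 bond.

Counted from the separated molecules: electronic energies, gas phase, geometries from B3LYP-D3(BJ)/def2-SVP throughout. This step's barrier reads 10.7 kcal/mol at M06-2X/def2-TZVP and 9.7 kcal/mol at ωB97M-V/def2-TZVP, a move by -1.0 kcal/mol. Over 34 steps of the class, computed alike, that change has a median of -1.2 kcal/mol; its middle eight tenths run from -1.7 kcal/mol to -0.5 kcal/mol: this step lies inside that span. The barrier at M06-2X/def2-TZVP with the class's median added came within 0.7 kcal/mol of the barrier at ωB97M-V/def2-TZVP in eight of ten or more of these steps: allow for as much on a next step of the class. For this step too the sum came within the allowance: 9.5 kcal/mol, 0.2 kcal/mol from its barrier at ωB97M-V/def2-TZVP; taken as it is, the barrier at M06-2X/def2-TZVP misses that at ωB97M-V/def2-TZVP by 1.0 kcal/mol; this step is one of the 34 steps counted.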